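`Br[C:5]#[N+:1][O-:4].C[C:7](C)=[CH:9]c1ccccc1>>C[C:7]1(C)[C:5](Br)=[N:1][O:4][C@H:9]1c1ccccc1`

`Br[C:5]#[N+:1][O-:4].C[C:7](C)=[CH:9]C=O>>C[C:7]1(C)[C:5](Br)=[N:1][O:4][C@H:9]1C=O`

As drawn, from left to right, either reaction is a 1,3-dipolar cycloaddition of a nitrile oxide to an alkene.

Same in both reactions: the nitrile oxide, a chain with bromine on C5, C5 triple-bonded to N1, and N1 bonded to O4, with a formal plus on N1 and a formal minus on O4. Also the same: the alkene's C7, which carries two methyl groups and is double-bonded to C9. C9 has one hydrogen and one further group. That further group is the change: the phenyl member has a phenyl ring on C9, the formyl member a formyl group on C9. It sits directly on a reacting atom. In both members two bonds form, C5-C7 and O4-C9. C5-N1 drops to a double bond and C7-C9 drops to a single bond. The products are neutral five-membered rings made of O4, N1, C5, C7 and C9. C5 keeps its bromine, C7 keeps both methyl groups, and C9 is a stereocentre holding hydrogen, O4, C7 and the varied group. The phenyl member ends with the phenyl ring on this new ring, the formyl member with its formyl group intact there.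

Either member's barrier starts from the separated molecules; all barriers here are electronic energies in the gas phase; no lower barrier is named where the two lie within 1.0 kcal/mol; each structure is the one optimised at B3LYP-D3(BJ)/def2-SVP, whatever the level of its energy.

At B3LYP-D3(BJ)/def2-SVP the barrier is 6.7 kcal/mol for the phenyl member and 6.2 kcal/mol for the formyl member: the two lie 0.5 kcal/mol apart, too close to call.

The phenyl member's barrier stands at 12.7 kcal/mol and the formyl member's at 11.5 kcal/mol at ωB97M-V/def2-TZVP: the two lie 1.2 kcal/mol apart, and the formyl member has the lower barrier.

Set against B3LYP-D3(BJ)/def2-SVP, ωB97M-V/def2-TZVP moves the phenyl member's barrier by +6.0 kcal/mol and the formyl member's by +5.3 kcal/mol; with its sign, as the formyl member's barrier less the phenyl member's, the gap reads -0.5 kcal/mol and then -1.2 kcal/mol: a move of 0.7 kcal/mol.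

For the 781 pairs counted in this class, which 884 reactions make up, the sizes of the moves have these medians: 4.8 kcal/mol for a barrier, 0.3 kcal/mol for a gap; for eight of ten gaps the move is 0.6 kcal/mol or less; 445 of the pairs have a gap that is called at B3LYP-D3(BJ)/def2-SVP: at ωB97M-V/def2-TZVP the order is kept in 409 of these, turned round in none and too close to call in 36; this pair is one of those counted.

Turning to a further pair of the class, what the gap is at B3LYP-D3(BJ)/def2-SVP serves as the estimate at ωB97M-V/def2-TZVP, and eight of ten stay within 0.6 kcal/mol of that; a single barrier is another matter: its median move, 4.8 kcal/mol, is at least twice the gap's, 0.3 kcal/mol; the 0.6 kcal/mol comes from the spread of the gaps' moves and says nothing of the error of either level.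

This pair's gap moves by 0.7 kcal/mol, beyond the allowance of 0.6 kcal/mol; the order of the two is too close to call at B3LYP-D3(BJ)/def2-SVP and called at ωB97M-V/def2-TZVP, with the formyl member the lower.

How often such an estimate holds was counted on some computed cases of the class; for further cases it may hold less often.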